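The reaction `O=[S@:8](C1CC1)[O:1][CH2:6][CH:2]=[CH2:3]>>O=[S@@:8](C1CC1)([CH2:3][CH:2]=[CH2:6])=[O:1]` starts from a sulfur atom, S8, that carries a cyclopropyl ring, a doubly bonded oxygen and the singly bonded oxygen O1. O1 is joined to the methylene carbon C6, C6 is joined to C2, and C2 is joined by a double bond to the terminal carbon C3. The step drawn here, read from left to right, is a [2,3] rearrangement of an allyl sulfinate to an allyl sulfone. The new bond C3-S8 forms, and C6-O1 breaks. C3-C2 drops to a single bond, while C2-C6 and O1-S8 each rise to a double bond. The sulfur of the product carries two doubly bonded oxygens, the cyclopropyl ring and C3. At the saddle point, the reacting atoms S8, O1, C6, C2 and C3 form a ring of five atoms. This saddle point and the minima on both sides were optimised at B3LYP-D3(BJ)/def2-SVP, in the gas phase; every other level named below is a single point on those geometries.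

How high is the barrier at the level of the geometry? What do the other levels give for this saddle point? And what do they give for the energy between reactant and product?

Unless something else is named, barriers are counted from the reactant at its lowest located minimum and given in electronic energy, in the gas phase, at B3LYP-D3(BJ)/def2-SVP. The barriers come first. With the saddle point and the minima on both sides kept as optimised at B3LYP-D3(BJ)/def2-SVP, the barrier in electronic energy above the reactant at its lowest located minimum in the gas phase comes to 35.4 kcal/mol at B3LYP-D3(BJ)/def2-SVP, 29.1 kcal/mol at B3LYP-D3(BJ)/def2-TZVP, 41.9 kcal/mol at M06-2X/6-311+G(d,p), 42.8 kcal/mol at M06-2X/6-31G(d), 39.6 kcal/mol at ωB97X-D/6-311+G(d,p) and 35.9 kcal/mol at ωB97X-D/def2-TZVP.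

Now the two ends of the step. The passage from `C=CCO[S@](=O)C1CC1` to `C=CCS(=O)(=O)C1CC1` comes with a reaction energy of 1.7 kcal/mol between the reactant and the product, each at its lowest located minimum, in electronic energy at B3LYP-D3(BJ)/def2-SVP in the gas phase. Next stands a reaction energy of -12.8 kcal/mol between the reactant and the product, each at its lowest located minimum, in electronic energy at B3LYP-D3(BJ)/def2-TZVP//B3LYP-D3(BJ)/def2-SVP in the gas phase. The calculation then gives a reaction energy of -0.4 kcal/mol between the reactant and the product, each at its lowest located minimum, in electronic energy at M06-2X/6-311+G(d,p)//B3LYP-D3(BJ)/def2-SVP in the gas phase, and a reaction energy of -0.9 kcal/mol between the reactant and the product, each at its lowest located minimum, in electronic energy at M06-2X/6-31G(d)//B3LYP-D3(BJ)/def2-SVP in the gas phase. The remaining entries are a reaction energy of -3.6 kcal/mol between the reactant and the product, each at its lowest located minimum, in electronic energy at ωB97X-D/6-311+G(d,p)//B3LYP-D3(BJ)/def2-SVP in the gas phase, and a reaction energy of -14.9 kcal/mol between the reactant and the product, each at its lowest located minimum, in electronic energy at ωB97X-D/def2-TZVP//B3LYP-D3(BJ)/def2-SVP in the gas phase.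

The shifts against the geometry's own level come in the same order. For the first of the other levels, in electronic energy in the gas phase, the change from B3LYP-D3(BJ)/def2-SVP to B3LYP-D3(BJ)/def2-TZVP//B3LYP-D3(BJ)/def2-SVP lowers the barrier, counted from the reactant at its lowest located minimum, by 6.3 kcal/mol. Next in line, in electronic energy in the gas phase, the change from B3LYP-D3(BJ)/def2-SVP to M06-2X/6-311+G(d,p)//B3LYP-D3(BJ)/def2-SVP raises the barrier, counted from the reactant at its lowest located minimum, by 6.5 kcal/mol. The third entry reads on from there: in electronic energy in the gas phase, the change from B3LYP-D3(BJ)/def2-SVP to M06-2X/6-31G(d)//B3LYP-D3(BJ)/def2-SVP raises the barrier, counted from the reactant at its lowest located minimum, by 7.4 kcal/mol. For the fourth, in electronic energy in the gas phase, the change from B3LYP-D3(BJ)/def2-SVP to ωB97X-D/6-311+G(d,p)//B3LYP-D3(BJ)/def2-SVP raises the barrier, counted from the reactant at its lowest located minimum, by 4.2 kcal/mol. Finally, in electronic energy in the gas phase, the change from B3LYP-D3(BJ)/def2-SVP to ωB97X-D/def2-TZVP//B3LYP-D3(BJ)/def2-SVP moves the barrier, counted from the reactant at its lowest located minimum, by 0.5 kcal/mol: the two values count as about the same.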